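How does this ring give up carbon dioxide, and how high is the barrier of that step?

Take the step as drawn: `C[c:4]1[n:1][n:2](-c2ccc(C#N)cc2)[c:3](=O)[o:7]1>>C[C:4]#[N+:1][N-:2]c1ccc(C#N)cc1.O=[C:3]=[O:7]`. The step drawn here, read from left to right, is a loss of carbon dioxide from a 1,3,4-oxadiazol-2(3H)-one to a nitrile imine.

Begin with what sits at the reacting atoms. C4 carries a methyl group. N2 carries a phenyl ring, and that phenyl ring has a cyano group para to N2. C3 carries an exocyclic oxygen, drawn as a carbonyl group, and its ring neighbours are N2 and O7. N1 and O7 bear no group beyond their ring neighbours.

The ring of the reactant has five members, running C4, N1, N2, C3, O7 and back to C4. Two of its bonds break in this step: C4-O7 and N2-C3. Cutting these two divides the ring into two fragments, one holding C3 and O7, the other holding C4, N1 and N2.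

The fragment with C3 and O7 keeps the exocyclic oxygen. C3-O7 rises to a double bond, and this fragment is carbon dioxide, `O=[C:3]=[O:7]`, with C3 between two doubly bonded oxygens. The other fragment is the nitrile imine `C[C:4]#[N+:1][N-:2]c1ccc(C#N)cc1`, and the phenyl ring with its cyano group stays on N2 as drawn. In this molecule C4-N1 rises to a triple bond, C4 bears the methyl group, N1 carries a positive formal charge, and N2 carries a negative formal charge.

In this class one molecule passes through the saddle point; level, geometries and harmonic frequencies: B3LYP-D3(BJ)/def2-SVP, gas phase; both barriers count from the reactant at its lowest located minimum. Vibrations keep half a quantum each even at absolute zero: the zero-point energy; its change on the way to the saddle point goes into the barrier. This reaction's barrier: 53.2 kcal/mol in electronic energy, 49.6 kcal/mol with zero-point energy; the correction is -3.6 kcal/mol. 83 reactions of the class are counted: their median correction is -3.3 kcal/mol, and four of five run from -3.6 kcal/mol to -3.0 kcal/mol. For a further reaction of the class: its electronic barrier less 3.3 kcal/mol, margin 0.3 kcal/mol: enough in at least four of five counted reactions. Here: 53.2 kcal/mol less 3.3 kcal/mol leaves 49.9 kcal/mol, against 49.6 kcal/mol computed: 0.3 kcal/mol apart, inside the margin.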